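In `O=[C:7]1[CH:6]=[C:8](C(F)(F)F)[C@@H:1]1c1ccoc1>>O=[C:7]=[CH:6]/[C:8](C(F)(F)F)=[CH:1]/c1ccoc1`, C7-C1 breaks, C7-C6 rises to a double bond, C8-C1 rises to a double bond, and C6-C8 drops to a single bond. As drawn, from left to right, this step is an electrocyclic ring opening of a cyclobutenone to a vinylketene. The reactant has a ring of four carbons, and C7, C6, C8 and C1 stand around it in that sequence. C7 is the carbonyl carbon: it carries the oxygen outside the ring and is bonded to C6 and C1. C6 bears one hydrogen and is joined to C8 by the ring's double bond. C8 bears the trifluoromethyl group. C1 is the one tetrahedral carbon of the ring; it bears one hydrogen and the furan ring, attached through a furan carbon that is not bonded to the furan oxygen, and it is drawn as a stereocentre with a defined configuration. The trifluoromethyl group and the furan ring therefore stand on neighbouring ring atoms, and the bond that breaks joins the carbonyl carbon to the carbon bearing the furan ring. Neither of these two groups has a bond on the list of changes. The product is an open chain with a ketene unit at one end: C7 now bears its oxygen and C6, each through a double bond, and C6 bears its hydrogen and a single bond to C8. The new double bond C8-C1 links the carbon bearing the trifluoromethyl group to the carbon bearing the furan ring, now a trigonal alkene carbon. As drawn, the furan ring stands on the same side of that double bond as the trifluoromethyl group, opposite C6. On geometries from B3LYP-D3(BJ)/def2-SVP throughout: electronic energies in the gas phase, with barriers from the minimum at the reactant end of the path. Between B3LYP-D3(BJ)/def2-SVP and ωB97M-V/def2-TZVP this step's barrier moves by +4.7 kcal/mol: from 19.6 kcal/mol to 24.3 kcal/mol. In its class, 95 steps computed alike, the same change comes to +4.1 kcal/mol in the median and to between +2.9 kcal/mol and +5.1 kcal/mol in eight of ten: this step lies inside that span. For a next step of this class computed alike: add the class's median to the barrier at B3LYP-D3(BJ)/def2-SVP and allow for 1.2 kcal/mol: in eight of ten or more of these steps the sum lay that near the barrier at ωB97M-V/def2-TZVP. On this step itself 19.6 kcal/mol with the median added gives 23.7 kcal/mol, 0.6 kcal/mol from the 24.3 kcal/mol at ωB97M-V/def2-TZVP: within that allowance; without the median added the miss is 4.7 kcal/mol; this step is one of the 95 steps counted.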